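Look at the reactant, `[CH2:4]=[CH:1]/[CH:7]=[CH:9]\[C@@H:8](C)C(F)(F)F`, before anything else. C8 carries a methyl group, a trifluoromethyl group, the hydrogen H8 and the carbon chain that begins at C9. That chain runs C9, C7, C1, C4, with double bonds drawn between C9 and C7 and between C1 and C4, and C4 is a methylene end. Now look at the product, `[CH3:4]/[CH:1]=[CH:7]\[CH:9]=[C:8](\C)C(F)(F)F`. What has happened? H8 has left C8 and sits on C4, which has become a methyl carbon. In bonds: H8-C8 breaks and H8-C4 forms. C8-C9 rises to a double bond, and so does C7-C1. C9-C7 drops to a single bond, and so does C1-C4. The labelled reaction is `C[C@@H:8](C(F)(F)F)/[CH:9]=[CH:7]\[CH:1]=[CH2:4]>>C/[C:8](C(F)(F)F)=[CH:9]/[CH:7]=[CH:1]\[CH3:4]`.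

The saddle point of this hydrogen shift and the minima on both sides of it were optimised at B3LYP-D3(BJ)/def2-SVP. Every other level you will hear about today is a single point on those geometries. Two questions are open. How high is the barrier? And what does the number do when you take it at another level?

One convention before any energy: unless something else is named, an energy here is an electronic energy at B3LYP-D3(BJ)/def2-SVP in the gas phase, and a barrier is counted from the reactant at its lowest located minimum.

Take the shifts before the barriers themselves. You start with the geometry's own level and leave out its dispersion term: in electronic energy in the gas phase, the change from B3LYP-D3(BJ)/def2-SVP to B3LYP/def2-SVP//B3LYP-D3(BJ)/def2-SVP raises the barrier, counted from the reactant at its lowest located minimum, by 1.9 kcal/mol. What about the other small basis set? Here in electronic energy in the gas phase, the change from B3LYP-D3(BJ)/def2-SVP to B3LYP/6-31G(d)//B3LYP-D3(BJ)/def2-SVP raises the barrier, counted from the reactant at its lowest located minimum, by 2.7 kcal/mol (this shift includes the effect of dropping the dispersion correction). Keep the dispersion term and go to the triple-zeta basis set, and in electronic energy in the gas phase, the change from B3LYP-D3(BJ)/def2-SVP to B3LYP-D3(BJ)/def2-TZVP//B3LYP-D3(BJ)/def2-SVP raises the barrier, counted from the reactant at its lowest located minimum, by 2.5 kcal/mol. Then the two remaining levels. For one of them, in electronic energy in the gas phase, the change from B3LYP-D3(BJ)/def2-SVP to ωB97X-D/6-311+G(d,p)//B3LYP-D3(BJ)/def2-SVP raises the barrier, counted from the reactant at its lowest located minimum, by 4.1 kcal/mol. For the other, in electronic energy in the gas phase, the change from B3LYP-D3(BJ)/def2-SVP to ωB97X-D/def2-TZVP//B3LYP-D3(BJ)/def2-SVP raises the barrier, counted from the reactant at its lowest located minimum, by 4.6 kcal/mol.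

Now you can hear the barriers themselves, all six side by side: with the saddle point and the minima on both sides kept as optimised at B3LYP-D3(BJ)/def2-SVP, the barrier in electronic energy above the reactant at its lowest located minimum in the gas phase comes to 37.2 kcal/mol at B3LYP-D3(BJ)/def2-SVP, 39.9 kcal/mol at B3LYP/6-31G(d), 39.1 kcal/mol at B3LYP/def2-SVP, 39.6 kcal/mol at B3LYP-D3(BJ)/def2-TZVP, 41.2 kcal/mol at ωB97X-D/6-311+G(d,p) and 41.8 kcal/mol at ωB97X-D/def2-TZVP.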